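Which groups sit on the reacting atoms, and which next to them? You can read that straight off the drawing: `N#CC[N:5]=[N+:3]=[N-:1].COB(OC)[CH:2]=[CH2:8]>>COB(OC)[C@H:2]1[N:5](CC#N)[N:3]=[N:1][CH2:8]1`. As drawn, from left to right, this step is a 1,3-dipolar cycloaddition of an azide to an alkene.

Start with the azide, `N#CC[N:5]=[N+:3]=[N-:1]`. Its chain of three nitrogens runs N5, N3, N1, with a positive formal charge on N3 and a negative one on N1. N5 is the substituted end: it carries a methylene group, and that methylene bears a cyano group. Now the alkene, `[CH2:8]=[CH:2]B(OC)OC`. C2 carries one hydrogen and a boron atom with two methoxy groups, and C8 is the bare methylene end. Which bonds must change? N5-C2 forms between the substituted nitrogen and the boron-bearing carbon, and N1-C8 forms between the terminal nitrogen and the methylene end. C2-C8 drops to a single bond, and N5-N3 drops to a single bond. What do you get? The product, `COB(OC)[C@@H:2]1[CH2:8][N:1]=[N:3][N:5]1CC#N`, is a ring of five atoms with no formal charges, and C2 is drawn there as a stereocentre.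

Every barrier here is an electronic energy at B3LYP-D3(BJ)/def2-SVP; nothing was optimised in a solvent model: the gas-phase geometries are kept, and the energy in such a model is computed on them as they are; each barrier stands above the separated molecules. In a conductor-like polarizable continuum model of acetonitrile this step's barrier is 10.4 kcal/mol; in the SMD (solvation model based on density) continuum model of acetonitrile it is 8.3 kcal/mol; that makes a shift of -2.1 kcal/mol. In the class as counted, 647 steps, the shift of the barrier has -1.4 kcal/mol as its median and -1.7 kcal/mol to -1.0 kcal/mol as the span of eight in ten; this step, itself counted, lies below that span. When a further step of the class is taken up, take 1.4 kcal/mol off the value in the conductor-like model of acetonitrile, and the result estimates that step's barrier in the SMD model of acetonitrile; the margin that goes with the estimate is 0.4 kcal/mol, the farthest that the span runs from its median; no error of a continuum model is in that margin, only the spread of the shift. For the step at hand, 10.4 kcal/mol less 1.4 kcal/mol gives 9.0 kcal/mol, and the calculation in the SMD model of acetonitrile has 8.3 kcal/mol, and that leaves 0.7 kcal/mol, outside the margin; had nothing been taken off, 2.1 kcal/mol would lie between the two. On the same geometries the more reliable ωB97M-V/def2-TZVP puts this step's gas-phase barrier 7.7 kcal/mol higher than B3LYP-D3(BJ)/def2-SVP does.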